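`C[BH-:3](C)[O+:6]=[C:5](C)CC(F)(F)F`

Two methyl groups and the hydrogen H3 sit on B3 in `C[BH-:3](C)[O+:6]=[C:5](C)CC(F)(F)F>>C[B:3](C)[O:6][C@H:5](C)CC(F)(F)F`, and a methyl group and a methylene group sit on C5. The step drawn here, read from left to right, is a hydride shift from boron to carbon in the Lewis adduct of a borane and a carbonyl compound.

What does the reactant hold at boron and oxygen? It is a single molecule, the adduct of dimethylborane with a methyl ketone. Boron B3 has four bonds, to the two methyl groups, to H3 and to O6, and it bears a formal negative charge. O6 bears the formal positive charge. It is joined to B3 by a single bond and to C5 by a double bond.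

What stands around C5? Its three neighbours are O6, the methyl group and the methylene group, and it carries no hydrogen in the reactant. The methylene group carries a trifluoromethyl group. The three fluorine atoms therefore stand on the carbon one removed from C5, and none of them is bonded to a reacting atom.

Which bonds change? B3-H3 breaks and H3-C5 forms, so H3 passes from boron to carbon. C5-O6 drops to a single bond. B3-O6 is drawn as a single bond on both sides of the arrow. There is one molecule on each side, and no atom leaves.

What is new in the product? The product `C[B:3](C)[O:6][C@H:5](C)CC(F)(F)F` is a borinic ester, and its new bond is H3-C5. C5 now bears four different groups and is drawn with one configuration. B3 now has three bonds, and the formal charges are gone.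

On geometries from B3LYP-D3(BJ)/def2-SVP throughout: electronic energies in the gas phase, with barriers from the reactant at its lowest located minimum. This step's barrier reads 11.3 kcal/mol at M06-2X/def2-TZVP and 11.5 kcal/mol at ωB97M-V/def2-TZVP, a move by +0.2 kcal/mol. For that change the class's median is 0.0 kcal/mol over 120 steps computed alike; eight of ten lie between -0.3 kcal/mol and +0.4 kcal/mol; this step lies inside that span. Between M06-2X/def2-TZVP and ωB97M-V/def2-TZVP the class's median move is small, 0.0 kcal/mol: on a next step of this class computed alike it is the allowance that counts: 0.4 kcal/mol around the barrier at M06-2X/def2-TZVP with the median added, as in eight of ten or more of these steps. For this step too the sum came within the allowance: 11.3 kcal/mol, 0.2 kcal/mol from its barrier at ωB97M-V/def2-TZVP; taken as it is, the barrier at M06-2X/def2-TZVP misses that at ωB97M-V/def2-TZVP by 0.2 kcal/mol; this step is one of the 120 steps counted.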